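Start with what is drawn: `C[C:10](=[O:6])[CH:5]=[C:1]=[O:4].O=[N+]([O-])c1cccc([CH:3]=[O:9])c1>>C[C:10]1=[CH:5][C:1](=[O:4])[O:9][C@H:3](c2cccc([N+](=O)[O-])c2)[O:6]1`. On the left stands an acetylketene. C10 is a ketone carbon: it carries a methyl group and a double bond to O6, and it is joined to C5. C5 carries one hydrogen and a double bond to C1. C1 has another double bond, to O4, and bears no hydrogen: this is the ketene carbon. The ketone group therefore sits right next to the ketene unit, with C5 between C10 and C1.

The other partner is an aldehyde. C3 carries one hydrogen, a double bond to O9 and a benzene ring, and that ring has a nitro group meta to C3.

What does the right-hand side ask for? The product as drawn holds a six-membered ring. Going round it, one meets O6, C10, C5, C1, O9 and C3, and then O6 again. The two ring oxygens come from the two partners: O6 from the ketone group and O9 from the aldehyde group. C3 now carries both of these oxygens, its hydrogen and the benzene ring. C1 keeps O4 as a carbonyl oxygen, and C10 keeps its methyl group.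

Two bonds form between the partners: O6-C3 and C1-O9. Within the partners, C10-C5 rises to a double bond, while O6-C10, C5-C1 and C3-O9 each drop to a single bond. All of this belongs to the same step, with one saddle point between the two sides. How high is that saddle point?

No structure was relaxed in a solvent: each number there rests on single points at the gas-phase geometries and is set against the gas phase; energies are electronic, at B3LYP-D3(BJ)/def2-SVP, the barrier counted from the complex of the two partners; 0.5 kcal/mol or less counts as about the same. For this step the calculation finds a barrier of 6.7 kcal/mol in the gas phase. In the conductor-like model acetonitrile raises the barrier by 1.8 kcal/mol and toluene raises it by 0.9 kcal/mol. In SMD acetonitrile raises the barrier by 1.1 kcal/mol and toluene raises it by 0.1 kcal/mol: the second counts as about the same as in the gas phase. The two continuum models part most for toluene: SMD gives a barrier 0.8 kcal/mol lower than the conductor-like model. Charges are IAO charges. The labelled atoms are C1, C5, C10, O4 and O6 of the ketene partner, with C3 and O9 of the aldehyde; O6-C3 and C1-O9 are the new bonds, C10-C5 gains double-bond character, O6-C10, C5-C1 and C3-O9 drop to single bonds, and C1-O4 is drawn double on both sides. At the transition state the labelled atoms bear about as much charge, signs aside, as at the reactant end of the path. Of every 100 steps computed alike whose labelled atoms bear about as much charge, signs aside, at the transition state, acetonitrile in the conductor-like model lowers the barrier in 46, leaves it about the same in 36 and raises it in 18: this step is one of the 18 with the higher barrier; in SMD acetonitrile raises this step's barrier.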